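`CC[c:1]1o[cH:4][cH:9][cH:2]1.FC(F)C[CH:3]=[O:6]`

An ethyl group sits on C1 of the five-membered ring of `CC[c:1]1[cH:2][cH:9][cH:4]o1`, directly beside the ring oxygen; C4, on the other side of that oxygen, bears a hydrogen, and C2 and C9 complete the ring between these two carbons. The partner, `[O:6]=[CH:3]CC(F)F`, is an aldehyde: its carbon C3 bears a hydrogen and a difluoroethyl group, and its oxygen is O6. The step as drawn is `CC[c:1]1o[cH:4][cH:9][cH:2]1.FC(F)C[CH:3]=[O:6]>>CC[C@@:1]12O[C@@H:4]([CH:9]=[CH:2]1)[O:6][C@H:3]2CC(F)F`. The step drawn here, read from left to right, is a hetero-Diels-Alder reaction of a diene with a heterodienophile. Two bonds form, C1-C3 and C4-O6. C3-O6 drops to a single bond, C1-C2 drops to a single bond, C9-C4 drops to a single bond, and C2-C9 rises to a double bond. In the product the ethyl group stays on C1, the difluoroethyl group stays on C3, and the former ring oxygen bridges C1 and C4.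

The saddle point between the two sides, endo in shape, has the reacting atoms in a ring of six atoms. It and the minima on both sides were optimised at B3LYP-D3(BJ)/def2-SVP, and every other level in this discussion is a single point on those geometries. How high is the barrier at the level of the optimisation? What does each of the other levels give, and how far does each value lie from the first?

Here the level is B3LYP-D3(BJ)/def2-SVP in the gas phase, energies are told in electronic energy and a barrier is measured from the separated molecules, save where something else is named. For the level of the optimisation itself, the calculation gives a barrier of 20.8 kcal/mol at B3LYP-D3(BJ)/def2-SVP in the gas phase, in electronic energy, above the separated molecules. The series of single points opens with a barrier of 29.1 kcal/mol at B3LYP/def2-SVP//B3LYP-D3(BJ)/def2-SVP in the gas phase, in electronic energy, above the separated molecules. Next stands a barrier of 19.9 kcal/mol at B3LYP-D3(BJ)/6-31G(d)//B3LYP-D3(BJ)/def2-SVP in the gas phase, in electronic energy, above the separated molecules. The third single point yields a barrier of 20.7 kcal/mol at M06-2X/6-31G(d)//B3LYP-D3(BJ)/def2-SVP in the gas phase, in electronic energy, above the separated molecules. The fourth brings a barrier of 25.0 kcal/mol at M06-2X/def2-TZVP//B3LYP-D3(BJ)/def2-SVP in the gas phase, in electronic energy, above the separated molecules. The series closes with a barrier of 21.0 kcal/mol at PBE0-D3(BJ)/def2-TZVP//B3LYP-D3(BJ)/def2-SVP in the gas phase, in electronic energy, above the separated molecules.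

What separates the two sides of the step at these levels? At the level of the optimisation, the calculation arrives at a 2.7 kcal/mol reaction energy at B3LYP-D3(BJ)/def2-SVP in the gas phase, in electronic energy, between the separate, relaxed molecules of the two sides. The single points follow in the same sequence, opening with an 11.4 kcal/mol reaction energy at B3LYP/def2-SVP//B3LYP-D3(BJ)/def2-SVP in the gas phase, in electronic energy, between the separate, relaxed molecules of the two sides. Then comes a 0.6 kcal/mol reaction energy at B3LYP-D3(BJ)/6-31G(d)//B3LYP-D3(BJ)/def2-SVP in the gas phase, in electronic energy, between the separate, relaxed molecules of the two sides. The third entry is a -4.6 kcal/mol reaction energy at M06-2X/6-31G(d)//B3LYP-D3(BJ)/def2-SVP in the gas phase, in electronic energy, between the separate, relaxed molecules of the two sides. The fourth is a 1.5 kcal/mol reaction energy at M06-2X/def2-TZVP//B3LYP-D3(BJ)/def2-SVP in the gas phase, in electronic energy, between the separate, relaxed molecules of the two sides. The closing entry is a 0.0 kcal/mol reaction energy at PBE0-D3(BJ)/def2-TZVP//B3LYP-D3(BJ)/def2-SVP in the gas phase, in electronic energy, between the separate, relaxed molecules of the two sides.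

Now the barriers once more, each set against the level of the optimisation, in the sequence used so far. For the opening single point, with B3LYP-D3(BJ)/def2-SVP as the reference, B3LYP/def2-SVP//B3LYP-D3(BJ)/def2-SVP gives a barrier, counted from the separated molecules, that is 8.3 kcal/mol higher, in electronic energy in the gas phase. For the second, with B3LYP-D3(BJ)/def2-SVP as the reference, B3LYP-D3(BJ)/6-31G(d)//B3LYP-D3(BJ)/def2-SVP moves the barrier, counted from the separated molecules, by no more than 0.9 kcal/mol, in electronic energy in the gas phase: the two values count as about the same. For the third, with B3LYP-D3(BJ)/def2-SVP as the reference, M06-2X/6-31G(d)//B3LYP-D3(BJ)/def2-SVP moves the barrier, counted from the separated molecules, by no more than 0.1 kcal/mol, in electronic energy in the gas phase: the two values count as about the same. For the fourth, with B3LYP-D3(BJ)/def2-SVP as the reference, M06-2X/def2-TZVP//B3LYP-D3(BJ)/def2-SVP gives a barrier, counted from the separated molecules, that is 4.2 kcal/mol higher, in electronic energy in the gas phase. For the closing one, with B3LYP-D3(BJ)/def2-SVP as the reference, PBE0-D3(BJ)/def2-TZVP//B3LYP-D3(BJ)/def2-SVP moves the barrier, counted from the separated molecules, by no more than 0.2 kcal/mol, in electronic energy in the gas phase: the two values count as about the same.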